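Look at the step on the board with me: `CO[B:1](OC)[C@H:7]1[CH:9]=[CH:3][CH:2]=[C:5]1c1ccncc1>>CO[B:1](OC)[C@@H:9]1[CH:7]=[C:5](c2ccncc2)[CH:2]=[CH:3]1`. The forecaster thought straight away of the empty p orbital on boron and of how easy that should make this move.

Before we follow that thought, what can you read off the drawing yourself? On the left, B1 carries two methoxy groups and sits on C7, the one saturated carbon of the five-membered ring. C5, a neighbour of C7, bears the pyridyl group, and C9 is the neighbour on the other side. On the right, B1 sits on C9: B1-C9 forms and B1-C7 breaks. C7-C5 rises to a double bond, and C3-C2 rises to a double bond. C9-C3 drops to a single bond, and C2-C5 drops to a single bond. As drawn, from left to right, this step is a [1,5]-sigmatropic shift of a boryl group around a cyclopentadiene ring.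

So what would you make of this from the structures alone? The forecaster reasoned that the empty orbital could accept electron density as the ring took on partial anionic character. The forecaster argued that the two methoxy groups should blunt boron's pull on that density, raising the barrier somewhat. It reasoned that the pyridyl group on C5 should help spread the negative charge and lower the barrier a little. The forecaster judged that the intrinsic ease of the move should outweigh the methoxy groups.

And the shape of the saddle point? The forecaster pictured boron bridging C7 and C9 roughly symmetrically. It expected both distances to be stretched beyond a normal single bond. The forecaster expected B1-C9 to be marginally shorter than B1-C7. The forecaster concluded that the transition state would be central.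

Now turn to the calculation. Before any energy, one convention: what follows is electronic energy at M06-2X/def2-TZVP on geometries from B3LYP-D3(BJ)/def2-SVP in the gas phase wherever nothing else is named, with each barrier counted from the reactant at its lowest located minimum. How do the two ends of the step compare? The calculation gives a reaction energy in electronic energy between the separate, relaxed molecules of the two sides at M06-2X/def2-TZVP//B3LYP-D3(BJ)/def2-SVP in the gas phase that comes to 2.5 kcal/mol. And how high is the climb between them? It comes out as a 13.0 kcal/mol barrier in electronic energy above the reactant at its lowest located minimum at M06-2X/def2-TZVP//B3LYP-D3(BJ)/def2-SVP in the gas phase. The blind forecast of 12.0 kcal/mol for the barrier in electronic energy above the reactant at its lowest located minimum at M06-2X/def2-TZVP//B3LYP-D3(BJ)/def2-SVP in the gas phase was 1.0 kcal/mol too low, which counts as a hit.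

What about the geometry? Begin on the left of the drawing, where the optimised structure has B1-C7 measuring 1.60 Å at the reactant end of the path. At the saddle point you then find B1-C7 measuring 1.83 Å at the transition state. The forecast of 1.95 Å for B1-C7 was 0.12 Å too long, which counts as a hit.

What of the new bond? The same saddle point has B1-C9 measuring 1.80 Å. The forecast of 1.90 Å for B1-C9 was 0.10 Å too long, which counts as a hit. The path then ends with B1-C9 measuring 1.61 Å at the product end of the path. Set the two distances side by side: B1-C9 at the transition state, 1.80 Å, and B1-C7, 1.83 Å, are about the same.

How far have the bonds come? Charges are IAO charges and bond orders are Wiberg bond orders in the IAO basis, at B3LYP-D3(BJ)/def2-SVP. At the saddle point you see B1-C9 with a bond order of 0.50 at the transition state and B1-C7 with a bond order of 0.46. Put as progress, B1-C9 has covered 56% of the way to its product bond order, and B1-C7 has covered 49% of the way to its product bond order. Around the ring, the computed structure has C7-C5 with a bond order of 1.28 and C3-C2 with a bond order of 1.49. Beside them stand C9-C3 with a bond order of 1.28 and C2-C5 with a bond order of 1.36.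

So where on the path does the saddle point stand? On average the two forming and breaking bonds stand at 53% of their change in bond order. The blind forecast that the transition state would be central holds: this is a central transition state.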